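`O=[CH:1][N:3](O)[CH:4]=[CH2:5]`

A: One bond to make and one to break: C1-C5 forms and N3-C1 breaks in `O=[CH:1][N:3](O)[CH:4]=[CH2:5]>>O=[CH:1][CH2:5]/[CH:4]=[N:3]/O`.

B: Name what sits on N3 at the start.

A: In `[CH2:5]=[CH:4][N:3](O)[CH:1]=O`, N3 carries three groups: the hydroxyl group, the formyl group through C1, and the vinyl group through C4. C5 is the terminal methylene carbon of that vinyl group.

B: Now the other side.

A: In `O=[CH:1][CH2:5]/[CH:4]=[N:3]/O`, C1 is bonded to C5 and still carries its oxygen as an aldehyde. C5 is now a methylene carbon between C1 and C4. N3 keeps its hydroxyl group and is double-bonded to C4. The formyl group has travelled from N3 to C5.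

B: Two other bonds have to shift for that.

A: Yes. N3-C4 rises to a double bond, and C4-C5 drops to a single bond. Both stay as links between the same atoms.

B: Name the atoms in the reacting ring.

A: C1, N3, C4 and C5, a ring of four atoms at the transition state.

B: Set the terms for the energies and the bonds.

A: For the energies, barriers are counted from the minimum at the reactant end of the path; unless something else is named they are given in electronic energy, in the gas phase, at B3LYP-D3(BJ)/def2-SVP. For the bonds, the bond orders are of Wiberg's kind, in the IAO basis.

B: Where does the transition state lie?

A: The transition state comes at 46% of the stretch of the path in which the bonds change, and judged by how far the bond changes have come, the transition state is central. Look at C1-C5 and N3-C1 at that point: at 46% of the stretch of the path in which the bonds change the electronic energy at B3LYP-D3(BJ)/def2-SVP in the gas phase is 58.8 kcal/mol above the minimum at the reactant end of the path, with C1-C5 at 2.07 Å (bond order 0.46), N3-C1 at 1.64 Å (0.68).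

B: How high is the barrier at each of the two levels?

A: The calculation gives a 58.8 kcal/mol barrier in electronic energy above the minimum at the reactant end of the path at B3LYP-D3(BJ)/def2-SVP in the gas phase. Right beside it stands a 58.6 kcal/mol barrier in electronic energy above the minimum at the reactant end of the path at ωB97M-V/def2-TZVP//B3LYP-D3(BJ)/def2-SVP in the gas phase.

B: Do C1-C5 and N3-C1 change together, or one after the other?

A: Along the path C1-C5 and N3-C1 change together. C1-C5 reaches half of its change at 48% of the stretch of the path in which the bonds change, and N3-C1 reaches half of its change at 52% of that stretch.

B: Carry on along the path, with the same two bonds in view.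

A: Keep C5 and N3 in sight, each against C1: at 99% of the stretch of the path in which the bonds change the electronic energy at B3LYP-D3(BJ)/def2-SVP in the gas phase is 14.6 kcal/mol above the minimum at the reactant end of the path, with C1-C5 at 1.55 Å (bond order 0.95), N3-C1 at 2.22 Å (0.09). The point at 99% of that stretch is not the path's end: its energy stands 12.6 kcal/mol above the minimum at the product end of the path. The calculation gives a 2.0 kcal/mol reaction energy in electronic energy between the minima at the two ends of the path at B3LYP-D3(BJ)/def2-SVP in the gas phase.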